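When `[CH2-][N+]#CC` adds to `C=C(C)C(OC)OC`, which ring can close, and how do the two possible orientations compare?

In `C[C:6]#[N+:4][CH2-:8]` the end carbon C6 carries a methyl group and is bonded to N4, which is drawn with a plus sign, while the other end carbon, C8, is a bare methylene drawn with a minus sign. In `COC(OC)[C:9](C)=[CH2:5]` the double bond joins C9, which bears a methyl group and a dimethoxymethyl group, to C5, a bare methylene. The two end carbons of the one molecule must bond to the two alkene carbons of the other, and that can happen in two ways.

On the substituted carbon at substituted carbon path, C6-C9 and C8-C5 form: `C[C:6]#[N+:4][CH2-:8].COC(OC)[C:9](C)=[CH2:5]>>COC(OC)[C@@:9]1(C)[C:6](C)=[N:4][CH2:8][CH2:5]1`. On the substituted carbon at unsubstituted carbon path, C6-C5 and C8-C9 form: `C[C:6]#[N+:4][CH2-:8].COC(OC)[C:9](C)=[CH2:5]>>COC(OC)[C@@:9]1(C)[CH2:8][N:4]=[C:6](C)[CH2:5]1`. On either path C9-C5 drops to a single bond, C6-N4 drops from a triple to a double bond, and C9 ends up with four carbon neighbours. Each product holds a five-membered ring with one nitrogen atom. In one product C6 stands directly beside C9; in the other C5 lies between them.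

The forecaster reasoned that bonding C6 to C9 would bring the methyl group on C6 up against both groups on C9. It reasoned that joining the bare C8 to C9 would spread the substituents over the two new bonds. The forecaster thought that the largest orbital lobes of the two molecules should lie on C6 and C5. The forecaster expected that the substituted carbon at unsubstituted carbon path would have the lower barrier.

Unless the sentence names something else, read every energy as electronic energy at ωB97M-V/def2-TZVP on geometries from B3LYP-D3(BJ)/def2-SVP in the gas phase and every barrier as measured from the separated molecules. For the two paths side by side, the blind forecast that the substituted carbon at unsubstituted carbon path would have the lower barrier does not hold: the barrier in electronic energy above the separated molecules at ωB97M-V/def2-TZVP//B3LYP-D3(BJ)/def2-SVP in the gas phase on the substituted carbon at unsubstituted carbon path, 6.5 kcal/mol, and that on the substituted carbon at substituted carbon path, 5.9 kcal/mol, are about the same.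

Now to the saddle points themselves, beginning with the bonds that form. Bond orders are Wiberg bond orders in the IAO basis and charges are IAO charges, at B3LYP-D3(BJ)/def2-SVP. The optimised saddle point of the one orientation has 2.43 Å for C6-C9 and 2.50 Å for C8-C5 at the transition state of the substituted carbon at substituted carbon path. Its rival has 2.39 Å for C6-C5 and 2.57 Å for C8-C9 at the transition state of the substituted carbon at unsubstituted carbon path.

How wide is the gap between the two heights? The barrier in electronic energy above the separated molecules at ωB97M-V/def2-TZVP//B3LYP-D3(BJ)/def2-SVP in the gas phase of the substituted carbon at substituted carbon path and that of the substituted carbon at unsubstituted carbon path lie 0.6 kcal/mol apart, which counts as about the same. The substituted carbon at substituted carbon path and the substituted carbon at unsubstituted carbon path lie too close to name a winner.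

How far has each pair of bonds come? C8-C5 and C6-C9 are about equally far along at the transition state of the substituted carbon at substituted carbon path. C6-C5 and C8-C9 are about equally far along at the transition state of the substituted carbon at unsubstituted carbon path. The transition state is early in both paths.

The charges come next. The two paths are about the same in the charge on C6 and the charge on C8, all at the transition state. That leaves the two alkene carbons to compare. The one orientation carries -0.33 e on C5 at the transition state of the substituted carbon at substituted carbon path and -0.02 e on C9. The other carries -0.30 e on C5 at the transition state of the substituted carbon at unsubstituted carbon path and -0.04 e on C9.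

Each path ends at its five-membered ring, and the reaction energy in electronic energy between the separate, relaxed molecules of the two sides at ωB97M-V/def2-TZVP//B3LYP-D3(BJ)/def2-SVP in the gas phase on the substituted carbon at unsubstituted carbon path, -78.2 kcal/mol, and that on the substituted carbon at substituted carbon path, -77.2 kcal/mol, are about the same. One pair of barriers remains: the barrier in electronic energy above the separated molecules at B3LYP-D3(BJ)/def2-SVP in the gas phase on the substituted carbon at unsubstituted carbon path, 3.4 kcal/mol, and that on the substituted carbon at substituted carbon path, 2.9 kcal/mol, are about the same.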